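Let us start at the reactant end, with `N[C:8]1([CH:9]=O)[N:6]=[CH:3][CH:2]=[N:5]1` on the board and every bond still as drawn. We have a five-membered ring in which C8 sits between the two nitrogens N5 and N6. C8 carries four single bonds: one to N5, one to N6, one to the amino group and one to the formyl carbon C9. Each nitrogen is drawn with a double bond to its ring carbon, N5 to C2 and N6 to C3, and C2 and C3 are joined by a single bond.

Now the product, `N[c:8]1[n:6]([CH:9]=O)[cH:3][cH:2][n:5]1`. The formyl group stands on N6. Reading the two drawings against each other, C8-C9 breaks and C9-N6 forms. C8, C9 and N6 are the reacting atoms, and at the transition state they make a ring of three atoms. Around the five-membered ring the drawn double bonds move as well. C8-N5 rises to a double bond, C2-N5 drops to a single bond, C3-C2 rises to a double bond, and C3-N6 drops to a single bond.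

So what do we want to know? How high is the climb as the formyl group passes from carbon to nitrogen? Where on the path does the transition state lie? Does the path have a resting place on the way? And at the saddle point, which of the two bonds to C9 has changed further?

Two conventions, and then we walk. For the energies, the level is B3LYP-D3(BJ)/def2-SVP in the gas phase and the energies are given in electronic energy, unless something else is named; a barrier is counted from the minimum at the reactant end of the path. For the bonds, by bond order is meant the Wiberg bond order in the IAO basis.

On the way up we watch C9 and its two neighbours, and the calculation finds that at 26% of the stretch of the path in which the bonds change the electronic energy at B3LYP-D3(BJ)/def2-SVP in the gas phase is 9.9 kcal/mol above the minimum at the reactant end of the path, with C9-N6 at 2.03 Å (bond order 0.22), C8-C9 at 1.82 Å (0.52).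

Next we ask for the top. In the calculation, the transition state comes at 35% of the stretch of the path in which the bonds change, and judged by how far the bond changes have come, the transition state is central. The height there comes out as a barrier of 11.6 kcal/mol in electronic energy above the minimum at the reactant end of the path at B3LYP-D3(BJ)/def2-SVP in the gas phase. Single points on the same geometries give a barrier of 13.7 kcal/mol in electronic energy above the minimum at the reactant end of the path at ωB97M-V/def2-TZVP//B3LYP-D3(BJ)/def2-SVP in the gas phase.

As for the two bonds to C9, at the transition state, C8-C9 is further along than C9-N6. On the question of a resting place, the path has a single stage.

What remains is the product side. There we look again at the same three atoms, at how C9 stands to N6 and to C8, and at where the energy lies against our starting minimum: at 77% of the stretch of the path in which the bonds change the electronic energy at B3LYP-D3(BJ)/def2-SVP in the gas phase is 7.3 kcal/mol below the minimum at the reactant end of the path, with C9-N6 at 1.47 Å (bond order 0.95), C8-C9 at 2.20 Å (0.06).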